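The forecaster could see structures and nothing computed. It had the drawn reaction, the bonds that change, the level and the medium, and it saw no number from the calculation. The reaction as drawn is `CC[N+:9](=[CH2:5])[O-:8].CC(=O)[C:2](C)=[CH2:4]>>CC[N:9]1[CH2:5][C@@:2](C)(C(C)=O)[CH2:4][O:8]1`. As drawn, from left to right, this step is a 1,3-dipolar cycloaddition of a nitrone to an alkene. Here partner A is `[CH2:5]=[N+:9]([O-:8])CC`, which bears C5, O8 and N9, and partner B is `[CH2:4]=[C:2](C)C(C)=O`, which bears C2 and C4.

As a synthetic chemist I start with the drawing. N9 carries an ethyl group and a positive formal charge, O8 carries the negative one, and C5 is a methylene end double-bonded to N9. On the other molecule, C2 bears a methyl group and an acetyl group, and C4 is a methylene end. C5-C2 and O8-C4 form, while C5-N9 and C2-C4 each drop to a single bond. The product is a five-membered ring of N9, C5, C2, C4 and O8, and C2 ends up as a quaternary carbon.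

From those drawings the forecaster reasoned that the acetyl group would pull electron density out of the double bond. To the forecaster, that pull would make C4 the carbon most open to the nitrone oxygen. It expected O8-C4 to be the more advanced of the two forming bonds. It expected C5-C2 to trail because C2 would become a quaternary carbon carrying the methyl and acetyl groups. It guessed a separate length for each bond at the transition state, with O8-C4 the shorter. On the barrier, the forecaster argued that the main costs would be the freedom lost as two molecules meet and the building of the quaternary centre. The forecaster reasoned that the pull of the acetyl group would offset part of that cost, and it expected the quaternary centre to push the barrier upward. The forecaster pictured both bonds partly formed with some charge moved across, and it concluded that the transition state would lie at a central position on the path.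

Now to the calculation. The optimised structure is the exo transition state, with the acetyl carbonyl group s-trans to the reacting C2-C4 double bond, and its reacting atoms form a ring of five atoms. It carries a single imaginary frequency of 402i cm-1. Over that saddle point the motion divides between the forming bonds: C5-C2 makes up 59% of the stretching of the two forming bonds in the imaginary mode, and O8-C4 makes up 41% of the stretching of the two forming bonds in the imaginary mode.

The carbon-carbon side of the new ring shows a C5-C2 distance of 2.21 Å at the transition state, and the forecast of 2.35 Å for C5-C2 proved 0.14 Å too long, which counts as a hit. For the oxygen end, the structure has an O8-C4 distance of 1.98 Å: the forecast of 2.10 Å for O8-C4 proved 0.12 Å too long, which counts as a hit. The finished ring has a C5-C2 distance of 1.57 Å at the product end of the path and an O8-C4 distance of 1.42 Å.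

How far have the bonds come? By bond order is meant the Wiberg bond order in the IAO basis, by charge the IAO charge, at B3LYP-D3(BJ)/def2-SVP. The two new bonds stand at a C5-C2 bond order of 0.37 at the transition state and an O8-C4 bond order of 0.44. Elsewhere in the ring the structure has a C5-N9 bond order of 1.38, a C2-C4 bond order of 1.40 and an N9-O8 bond order of 1.18. Counted against the whole path, C5-C2 has made 38% of its change in bond order, and O8-C4 has made 46% of its change in bond order. On average the two forming bonds stand at 42% of their change in bond order, and the calculation adds a synchronicity of 0.91 at the transition state. The blind forecast that the transition state would be central holds: this is a central transition state. Along the path the bonds change in one stage.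

That leaves the energy. Unless the sentence names something else, read every energy as free energy (low modes after Grimme, 1 M) at ωB97M-V/def2-TZVP on geometries from B3LYP-D3(BJ)/def2-SVP in the gas phase and every barrier as measured from the separated molecules. Getting the partners into shape is the outlay: the electronic distortion energy of partner A at B3LYP-D3(BJ)/def2-SVP in the gas phase, 15.8 kcal/mol, is larger than that of partner B, 10.7 kcal/mol. Set against that stands an electronic interaction energy of -20.4 kcal/mol between the two distorted partners at the transition state at B3LYP-D3(BJ)/def2-SVP in the gas phase. For the whole step the calculation reports a reaction energy that comes to -13.8 kcal/mol between the separate, relaxed molecules of the two sides, in free energy (low modes after Grimme, 1 M) at ωB97M-V/def2-TZVP//B3LYP-D3(BJ)/def2-SVP in the gas phase. Next comes a barrier of 6.2 kcal/mol above the separated molecules, in electronic energy at B3LYP-D3(BJ)/def2-SVP in the gas phase. The number I read last is a barrier of 24.4 kcal/mol above the separated molecules, in free energy (low modes after Grimme, 1 M) at ωB97M-V/def2-TZVP//B3LYP-D3(BJ)/def2-SVP in the gas phase. The blind forecast of 27.0 kcal/mol for the barrier in free energy (low modes after Grimme, 1 M) above the separated molecules at ωB97M-V/def2-TZVP//B3LYP-D3(BJ)/def2-SVP in the gas phase proved 2.6 kcal/mol too high.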